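I start with the drawing: `C[C:2]1=[CH:8][CH:5]=[CH:9]C1.FC[CH:1]=[O:4]>>C[C@@:2]12C[C@@H:9]([CH:5]=[CH:8]1)[O:4][C@@H:1]2CF`. What sits on the reacting atoms? A methyl group sits on C2, at one end of the diene. C9, at the other end, carries only a hydrogen. The diene lies in a five-membered ring, and a ring methylene links C2 and C9. On the other molecule, C1 carries the carbonyl oxygen O4, a hydrogen and a fluoromethyl group.

Now the bonds. C2-C1 forms. C9-O4 forms. C8-C5 rises to a double bond. C2-C8 and C5-C9 each drop to a single bond, and so does C1-O4. The product is bicyclic, and O4 links C1 to C9.

The step drawn here, read from left to right, is a hetero-Diels-Alder reaction of a diene with a heterodienophile.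

What could be guessed from this alone? The forecaster reasoned that a carbonyl partner would be a poor one. Its pi bond should be strong, and its oxygen should be reluctant to join the cyclic array. Both should raise the barrier. The forecaster thought the fluoromethyl group would lower the acceptor level and help the bond to C2 begin. The methyl on C2 should lift the donor level of the diene, but that gain might be partly cancelled at the new quaternary center. For the overall energy, the forecaster reasoned that two new single bonds would replace two pi bonds. The forecaster expected the strong carbonyl pi bond and the bicyclic frame to take back part of that gain. It expected the step to stay downhill.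

I need a convention before I go on. Unless something else is named, barriers are counted from the separated molecules and given in electronic energy, in the gas phase, at ωB97M-V/def2-TZVP//B3LYP-D3(BJ)/def2-SVP. This step's numbers are for its exo transition state, which lies above the endo one.

How high is the climb? The calculation gives a barrier of 19.6 kcal/mol at ωB97M-V/def2-TZVP//B3LYP-D3(BJ)/def2-SVP in the gas phase, in electronic energy, above the separated molecules. The blind forecast of 26.0 kcal/mol for the barrier in electronic energy above the separated molecules at ωB97M-V/def2-TZVP//B3LYP-D3(BJ)/def2-SVP in the gas phase came out 6.4 kcal/mol too high.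

Next question: what happens when I change the level? Keeping the structures of the saddle point and of the minima on both sides as B3LYP-D3(BJ)/def2-SVP gave them, the barrier in electronic energy above the separated molecules in the gas phase is 14.9 kcal/mol at B3LYP-D3(BJ)/def2-SVP, 14.2 kcal/mol at B3LYP-D3(BJ)/6-31G(d), 20.5 kcal/mol at ωB97X-D/6-311+G(d,p), 22.4 kcal/mol at ωB97X-D/def2-TZVP and 19.6 kcal/mol at ωB97M-V/def2-TZVP. I go through the shifts one at a time. With B3LYP-D3(BJ)/def2-SVP as the reference, B3LYP-D3(BJ)/6-31G(d)//B3LYP-D3(BJ)/def2-SVP moves the barrier, counted from the separated molecules, by no more than 0.7 kcal/mol, in electronic energy in the gas phase: the two values count as about the same. With B3LYP-D3(BJ)/def2-SVP as the reference, ωB97X-D/6-311+G(d,p)//B3LYP-D3(BJ)/def2-SVP gives a barrier, counted from the separated molecules, that is 5.6 kcal/mol higher, in electronic energy in the gas phase. With B3LYP-D3(BJ)/def2-SVP as the reference, ωB97X-D/def2-TZVP//B3LYP-D3(BJ)/def2-SVP gives a barrier, counted from the separated molecules, that is 7.5 kcal/mol higher, in electronic energy in the gas phase.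

Where does the step lead? The step has a reaction energy of -4.6 kcal/mol at B3LYP-D3(BJ)/def2-SVP in the gas phase, in electronic energy, between the minima at the two ends of the path. It also has a reaction energy of -9.1 kcal/mol at ωB97M-V/def2-TZVP//B3LYP-D3(BJ)/def2-SVP in the gas phase, in electronic energy, between the minima at the two ends of the path. It comes with a reaction energy of -14.2 kcal/mol at ωB97M-V/def2-TZVP//B3LYP-D3(BJ)/def2-SVP in the gas phase, in electronic energy, between the separate, relaxed molecules of the two sides. The blind forecast of -15.0 kcal/mol for the reaction energy in electronic energy between the separate, relaxed molecules of the two sides at ωB97M-V/def2-TZVP//B3LYP-D3(BJ)/def2-SVP in the gas phase came out 0.8 kcal/mol too low, which counts as a hit.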